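The acetoxymethyl member: `CC(=O)OC[C:2]1=[CH:4][C@H:5](C)[S:8](=O)(=O)[CH2:9]1>>CC(=O)OC[C:2](/[CH:4]=[CH:5]/C)=[CH2:9].O=[S:8]=O`. The methoxycarbonyloxy member: `COC(=O)O[C:2]1=[CH:4][C@H:5](C)[S:8](=O)(=O)[CH2:9]1>>COC(=O)O[C:2](/[CH:4]=[CH:5]/C)=[CH2:9].O=[S:8]=O`. As drawn, from left to right, either reaction is a cheletropic loss of sulfur dioxide from a 3-sulfolene to a diene.

What stays the same in both: a five-membered ring of C2, C4, C5, S8 and C9, with a double bond between C2 and C4, two oxo groups on S8, a methyl group on the stereocentre C5, and C9 as a ring methylene. In both reactions C5-S8 and C9-S8 break, and no bond forms between atoms that start apart. Along the four-carbon chain, C4-C2 drops to a single bond, while C5-C4 and C2-C9 each rise to a double bond.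

The one group that changes sits on C2. In the acetoxymethyl member it is joined to C2 through its methylene carbon, with the ester oxygen one atom out from the ring. In the methoxycarbonyloxy member it is joined to C2 directly through oxygen. C2 has no bond that breaks; it is next to C9, which is bonded to S8.

The products are sulfur dioxide, from S8 and its two oxygens, and an open-chain diene: C9 is a terminal methylene, C2 carries the changed group, and the double bond between C4 and C5 is drawn trans, with the methyl group on C5.

The barriers are given in electronic energy, in the gas phase; for either member a barrier is the height above the reactant at its lowest located minimum; the energies at both levels rest on the geometries optimised at B3LYP-D3(BJ)/def2-SVP; at 1.0 kcal/mol or less a gap counts as too close to call. At B3LYP-D3(BJ)/def2-SVP, the acetoxymethyl member has a barrier of 16.2 kcal/mol and the methoxycarbonyloxy member one of 19.2 kcal/mol; the gap is 3.0 kcal/mol, and the lower barrier is the acetoxymethyl member's. At ωB97M-V/def2-TZVP the calculation gives 30.7 kcal/mol for the acetoxymethyl member and 31.9 kcal/mol for the methoxycarbonyloxy member; the acetoxymethyl member's is the lower by 1.2 kcal/mol. With the change of level the acetoxymethyl member's barrier moves by +14.5 kcal/mol and the methoxycarbonyloxy member's by +12.7 kcal/mol; the gap, the methoxycarbonyloxy member's barrier less the acetoxymethyl member's, goes from +3.0 kcal/mol to +1.2 kcal/mol: a move of 1.8 kcal/mol. Taking the counted pairs of the class together, 397 pairs of 293 reactions, a single barrier moves by a median of 13.9 kcal/mol, the gap of a pair by a median of 0.6 kcal/mol, signs left aside; eight of ten gaps stay within 1.1 kcal/mol; counted over the 225 pairs whose gap is called at B3LYP-D3(BJ)/def2-SVP: the same order at ωB97M-V/def2-TZVP in 188, the other order in none, too close to call in 37; this pair is among those counted. Should a further pair of this class come up, what the gap is at B3LYP-D3(BJ)/def2-SVP serves as the estimate at ωB97M-V/def2-TZVP, and eight of ten stay within 1.1 kcal/mol of that; the barriers themselves move at least twice as far: 13.9 kcal/mol in the median against 0.6 kcal/mol; how true either level is lies outside these numbers. Here the gap moves by 1.8 kcal/mol, which is beyond the allowance of 1.1 kcal/mol; the order of the two holds, with the acetoxymethyl member the lower at B3LYP-D3(BJ)/def2-SVP as at ωB97M-V/def2-TZVP.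

How often such an estimate holds was counted on some computed cases of the class; for further cases it may hold less often.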